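`Fc1cccc([C@@H:1]([O:4][CH:2]=[CH2:8])[CH:6]=[CH2:5])c1`

Notes to self on the vinyl ether rearrangement. The ring in which the bonds change runs C1, O4, C2, C8, C5, C6: six reacting atoms that form a ring at the saddle point, and the calculation finds it in the boat shape. The reactant is `Fc1cccc([C@@H:1]([O:4][CH:2]=[CH2:8])[CH:6]=[CH2:5])c1`. C1 carries the fluorophenyl group, the ether oxygen O4 and the vinyl group made of C6 and C5. O4 in turn carries the second vinyl group, made of C2 and C8. The product is `Fc1cccc(/[CH:1]=[CH:6]/[CH2:5][CH2:8][CH:2]=[O:4])c1`.

Reading the change off the two drawings: C8-C5 forms, so the two methylene ends get joined. O4-C1 breaks. C2-O4 rises to a double bond, which gives the aldehyde. C1-C6 rises to a double bond, now next to the ring that bears fluorine. C8-C2 drops to a single bond, and C6-C5 drops to a single bond too. One bond forms, one bond breaks, four change their order, all in the same step.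

The saddle point and the minima on both sides were optimised at B3LYP-D3(BJ)/def2-SVP; the other levels are single points on those geometries. What is open: how high is the barrier at the level of the geometries, what do the other two levels give for it, and what does each give for the reaction energy?

Convention for everything below: unless something else is named, an energy here is an electronic energy at B3LYP-D3(BJ)/def2-SVP in the gas phase, and a barrier is counted from the reactant at its lowest located minimum. At the level of the geometries the step has a barrier in electronic energy above the reactant at its lowest located minimum at B3LYP-D3(BJ)/def2-SVP in the gas phase that comes to 27.4 kcal/mol. The way from reactant to aldehyde comes with a reaction energy of -21.3 kcal/mol in electronic energy between the separate, relaxed molecules of the two sides at B3LYP-D3(BJ)/def2-SVP in the gas phase.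

Next level by name. The single points yield a barrier in electronic energy above the reactant at its lowest located minimum at M06-2X/def2-TZVP//B3LYP-D3(BJ)/def2-SVP in the gas phase that comes to 36.7 kcal/mol. As for the shift, going from B3LYP-D3(BJ)/def2-SVP to M06-2X/def2-TZVP//B3LYP-D3(BJ)/def2-SVP, in electronic energy in the gas phase, raises the barrier, counted from the reactant at its lowest located minimum, by 9.3 kcal/mol. For reactant against product I note a reaction energy of -18.3 kcal/mol in electronic energy between the separate, relaxed molecules of the two sides at M06-2X/def2-TZVP//B3LYP-D3(BJ)/def2-SVP in the gas phase.

Third level. Here the computed values are a barrier in electronic energy above the reactant at its lowest located minimum at ωB97M-V/def2-TZVP//B3LYP-D3(BJ)/def2-SVP in the gas phase that comes to 35.6 kcal/mol and a reaction energy of -19.6 kcal/mol in electronic energy between the separate, relaxed molecules of the two sides at ωB97M-V/def2-TZVP//B3LYP-D3(BJ)/def2-SVP in the gas phase. Against the starting level, going from B3LYP-D3(BJ)/def2-SVP to ωB97M-V/def2-TZVP//B3LYP-D3(BJ)/def2-SVP, in electronic energy in the gas phase, raises the barrier, counted from the reactant at its lowest located minimum, by 8.2 kcal/mol.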